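Question: which bonds change when this five-membered ring gives up its two nitrogen atoms, and what barrier does the calculation give for that step?

In `COC[C:1]1(COC)[N:9]=[N:5][CH2:8][S:3]1>>COC[C-:1](COC)[S+:3]=[CH2:8].[N:9]#[N:5]`, C1 is a ring carbon that carries no hydrogen: it bears two methoxymethyl groups and is bonded to N9 and S3. In each of these groups, a methylene carbon stands next to C1 and an ether oxygen stands on that methylene carbon. C8 is a methylene carbon in the ring, bonded to N5 and S3, and a double bond joins N5 and N9. The ring runs C1, N9, N5, C8, S3. As drawn, from left to right, this step is a loss of dinitrogen from a 2,5-dihydro-1,3,4-thiadiazole to a reactive thiocarbonyl ylide, which goes on to a thiirane in the Barton-Kellogg olefination.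

Two bonds break: C8-N5 and N9-C1. These are the two ring bonds that hold the nitrogen pair, so the ring opens and N5 and N9 leave as one molecule. N5-N9 rises to a triple bond in the dinitrogen. C8-S3 rises to a double bond in the open product, where S3 bears a formal positive charge and C1 a formal negative charge.

In this class one molecule passes through the saddle point; its barriers here are measured from the reactant at its lowest located minimum, at B3LYP-D3(BJ)/def2-SVP, gas phase, on that level's own geometries and harmonic frequencies. To the electronic barrier is added the change in zero-point energy, the energy that a molecule's vibrations keep even at absolute zero. For this step the calculation gives 28.8 kcal/mol in electronic energy and 26.4 kcal/mol with zero-point energy: its correction is -2.4 kcal/mol. -2.5 kcal/mol is the median correction over 36 of the class's steps, and -2.8 kcal/mol to -2.3 kcal/mol holds four in five of them; the step told here lies inside that range. To estimate a further step of this class, take 2.5 kcal/mol off its electronic barrier and expect to be within 0.3 kcal/mol, as for at least four in five counted steps. What the median correction gives here, 26.3 kcal/mol, misses the computed 26.4 kcal/mol by 0.1 kcal/mol: inside the margin.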